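Student: When this diformyl amine throws out carbon monoxide, what moves along the path, and how high is the climb?

Look at the drawing before any energy. The reactant `[CH:5](=[O:1])[NH:7][CH:9]=[O:3]` has a central nitrogen, N7, which carries one hydrogen and two formyl groups. One formyl group is C5 with its oxygen O1 and its hydrogen H5. The other is C9 with its oxygen O3 and a hydrogen of its own. The products are `[H]/[N:7]=[CH:9]/[OH:3]` and `[O+:1]#[C-:5]`. Three bonds change as drawn. O3-H5 forms. C5-H5 breaks. C5-N7 breaks. Beside them, N7-C9 rises to a double bond, C5-O1 rises to a triple bond and C9-O3 drops to a single bond. The reacting atoms C5, N7, C9, O3 and H5 close a ring of five atoms at the transition state.

What would one expect from the structures alone? The forecaster reasoned that O3 would accept the hydrogen readily, and that N7 could push electron density toward C9 as O3 takes it up. It reasoned that the hydrogen transfer could therefore begin while C5-N7 was still short. The forecaster expected C5 to detach only once the hydrogen had gone, so the path should pass one saddle yet run in two stages. The forecaster pictured the hydrogen as transferred and C5-N7 as stretched at the saddle, so it expected a late transition state. The forecaster thought that the ring of five would be awkward for a hydrogen transfer, that the formyl bond to hydrogen would be strong and that the product would gain no special stability, so it expected a high barrier.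

Now walk the path from the reactant end. Two conventions stand in front. For the energies, unless something else is named, an energy here is an electronic energy at B3LYP-D3(BJ)/def2-SVP in the gas phase, and a barrier is counted from the minimum at the reactant end of the path. For the bonds, the bond orders are of Wiberg's kind, in the IAO basis.

Near the start of the stretch, look at the distance from H5 to O3 and at the two bonds that hold C5. The calculation gives that at 3% of the stretch of the path in which the bonds change the electronic energy at B3LYP-D3(BJ)/def2-SVP in the gas phase is 15.3 kcal/mol above the minimum at the reactant end of the path, with O3-H5 at 1.90 Å (bond order 0.03), C5-H5 at 1.11 Å (0.87), C5-N7 at 1.55 Å (0.96).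

Where does the top lie? According to the calculation, the transition state lies at 37% of the stretch of the path in which the bonds change. At that top, look at all three bonds at once: at 37% of the stretch of the path in which the bonds change the electronic energy at B3LYP-D3(BJ)/def2-SVP in the gas phase is 47.7 kcal/mol above the minimum at the reactant end of the path, with O3-H5 at 1.23 Å (bond order 0.40), C5-H5 at 1.40 Å (0.49), C5-N7 at 1.83 Å (0.56). The calculation adds that at the transition state, O3-H5, C5-H5 and C5-N7 are about equally far along. On the position of the saddle: the blind forecast that the transition state would be late does not hold: judged by how far the bond changes have come, the transition state is central.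

How high is it? The calculation gives a barrier of 47.7 kcal/mol in electronic energy above the minimum at the reactant end of the path at B3LYP-D3(BJ)/def2-SVP in the gas phase. Beside it the calculation gives a barrier of 46.5 kcal/mol in electronic energy above the minimum at the reactant end of the path at ωB97M-V/def2-TZVP//B3LYP-D3(BJ)/def2-SVP in the gas phase. On the height: the blind forecast of 55.0 kcal/mol for the barrier in electronic energy above the minimum at the reactant end of the path at B3LYP-D3(BJ)/def2-SVP in the gas phase came out 7.3 kcal/mol too high.

Beyond the top, look at how long the distances from C5 to N7 and to H5 have become, and at the new hydroxyl group. The calculation gives that at 74% of the stretch of the path in which the bonds change the electronic energy at B3LYP-D3(BJ)/def2-SVP in the gas phase is 33.3 kcal/mol above the minimum at the reactant end of the path, with O3-H5 at 0.99 Å (bond order 0.72), C5-H5 at 1.83 Å (0.14), C5-N7 at 2.19 Å (0.22).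

Do the bonds change one by one? The calculation marks the midpoint of each: O3-H5 reaches half of its change at 36% of the stretch of the path in which the bonds change, C5-H5 reaches half of its change at 37% of that stretch, and C5-N7 reaches half of its change at 36% of that stretch. On the sequence: the blind forecast that O3-H5 would change before C5-N7 along the path stays open: the calculation does not settle it. On the shape of the path: the forecast that the path would run in two stages does not hold: the path has a single stage.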